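`C[C:4](=[CH2:9])/[CH:5]=[CH:6]/COC/[CH:7]=[CH:3]/C`

Notes on this cyclisation, groups first. C4 carries a methyl group and is bonded to the terminal methylene C9. C3 carries a methyl group and is bonded to C7. C6 and C7 each carry a methylene of the ether link, so the oxygen ties the two alkene units into one chain.

The step as drawn: `C[C:4](=[CH2:9])/[CH:5]=[CH:6]/COC/[CH:7]=[CH:3]/C>>C[C:4]1=[CH:5][C@H:6]2COC[C@@H:7]2[C@@H:3](C)[CH2:9]1`.

As drawn, from left to right, this step is an intramolecular Diels-Alder reaction.

Two bonds form, C9-C3 and C6-C7. C4-C5 rises to a double bond. C9-C4, C5-C6 and C3-C7 each drop to a single bond. The product `CC1=C[C@H]2COC[C@@H]2[C@@H](C)C1` has a six-membered carbocycle fused to a five-membered ring holding the oxygen. The ring fusion on this path is trans.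

What would one expect from this? The forecaster reasoned that neither partner carried an activating group. It expected the tether to lower the barrier somewhat and the trans fusion and the methyl group on C3 to raise it. The forecaster reasoned that the short tether would force C6 and C7 close together ahead of C9 and C3. C6-C7 should therefore change before C9-C3. The forecaster expected a central transition state, since two strong single bonds would replace two pi bonds and the reaction should run downhill. It expected one stage through one transition state.

Now the path, from the reactant end. For the energies below, unless the sentence names something else, read every energy as electronic energy at B3LYP-D3(BJ)/def2-SVP in the gas phase and every barrier as measured from the minimum at the reactant end of the path. Throughout, bond orders are Wiberg bond orders in the IAO basis.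

Start with the two new bonds, C9-C3 and C6-C7: 27% of the way along the stretch of the path in which the bonds change, the electronic energy at B3LYP-D3(BJ)/def2-SVP in the gas phase lies 18.3 kcal/mol above the minimum at the reactant end of the path; C9-C3 measures 2.53 Å (bond order 0.15), C6-C7 measures 2.34 Å (0.17).

Where does the transition state lie? The transition state is reached at 44% of the stretch of the path in which the bonds change. As for its character, the blind forecast that the transition state would be central does not hold: at the transition state the two forming bonds stand, on average, at 35% of their change in bond order; under 40% counts as early and over 60% as late, so it is early; the per cent of the stretch measures something else, the place on the way.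

Do C6-C7 and C9-C3 change together or one after the other? C6-C7 and C9-C3 are about equally far along at the transition state. Along the stretch, C6-C7 reaches half of its change at 53% of the stretch of the path in which the bonds change, and C9-C3 reaches half of its change at 54% of that stretch. The blind forecast that C6-C7 would change before C9-C3 along the path stays open: the calculation does not settle it. On the form of the path, the forecast that the path would run in one stage holds: the path has a single stage.

How high is the saddle point? The calculation puts the step at a barrier of 26.1 kcal/mol in electronic energy above the minimum at the reactant end of the path at ωB97M-V/def2-TZVP//B3LYP-D3(BJ)/def2-SVP in the gas phase. The path's own energies give a barrier of 21.2 kcal/mol in electronic energy above the minimum at the reactant end of the path at B3LYP-D3(BJ)/def2-SVP in the gas phase. The blind forecast of 27.0 kcal/mol for the barrier in electronic energy above the minimum at the reactant end of the path at B3LYP-D3(BJ)/def2-SVP in the gas phase came out 5.8 kcal/mol too high.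

Back to C9-C3 and C6-C7: 96% of the way along the stretch of the path in which the bonds change, the electronic energy at B3LYP-D3(BJ)/def2-SVP in the gas phase lies 18.3 kcal/mol below the minimum at the reactant end of the path; C9-C3 measures 1.74 Å (bond order 0.92), C6-C7 measures 1.63 Å (0.91).

The path goes on beyond the point at 96% of that stretch: the energy there is still 18.9 kcal/mol above the minimum at the product end of the path. The step has a reaction energy that comes to -37.2 kcal/mol in electronic energy between the minima at the two ends of the path at B3LYP-D3(BJ)/def2-SVP in the gas phase.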